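The bonds to be made and broken in `COC(=O)O[CH2:4][C:8](=O)[N:1]=[N+:7]=[N-:5]>>COC(=O)O[CH2:4][N:1]=[C:8]=O.[N:7]#[N:5]` are three: C4-N1 forms, while C4-C8 and N1-N7 break. The step drawn here, read from left to right, is a Curtius rearrangement. The reactant, `COC(=O)O[CH2:4][C:8](=O)[N:1]=[N+:7]=[N-:5]`, is an acyl azide with a methyl carbonate on its methylene carbon. Read from the left, a methoxy group sits on the carbonate's carbonyl carbon, and the other single-bonded oxygen of that carbon is joined to C4. C4 is a methylene carbon: it bears this oxygen, two hydrogens and C8. C8 is the acyl carbon, with a carbonyl oxygen and a single bond to N1. N1 is the inner nitrogen of the azide chain N1, N7, N5; it bears no hydrogen and is drawn with a double bond to N7. N7 carries a formal positive charge and is also drawn with a double bond to N5, which carries a formal negative charge. The two formal charges cancel, and the reactant is neutral overall. In the step, C4 passes from C8 to N1 with its oxygen and its two hydrogens still attached. N7 and N5 leave as dinitrogen, `[N:7]#[N:5]`, in which N7-N5 rises to a triple bond. The other product, `COC(=O)O[CH2:4][N:1]=[C:8]=O`, is an isocyanate: C8-N1 rises to a double bond, C8 bears one double bond to N1 and one to its oxygen, and N1 bears C4 and C8 with no formal charge. Gas phase, electronic energies, barriers from the reactant at its lowest located minimum; the geometries come from B3LYP-D3(BJ)/def2-SVP. From B3LYP/def2-SVP to B3LYP-D3(BJ)/def2-SVP this step's barrier goes from 37.9 kcal/mol to 38.3 kcal/mol: by +0.4 kcal/mol. Its class, 203 steps computed alike, has a median of +0.3 kcal/mol for that change, with eight of ten from -0.2 kcal/mol to +0.6 kcal/mol: this step lies inside that span. The class's median move, +0.3 kcal/mol, is small: what counts on a next step of this class computed alike is the allowance: the barrier at B3LYP/def2-SVP with the median added came within 0.5 kcal/mol of the barrier at B3LYP-D3(BJ)/def2-SVP in eight of ten or more of these steps. Held against this step: the sum, 38.2 kcal/mol, lies 0.1 kcal/mol from the barrier at B3LYP-D3(BJ)/def2-SVP, 38.3 kcal/mol: inside the allowance. On the same geometries the more reliable ωB97M-V/def2-TZVP gives this step a barrier of 31.0 kcal/mol.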